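The step is drawn as `c1(cc([c:9]c(c1-c1cc(Cl)cc(c1)Cl)OC[CH:3]=[CH2:1])C(C1CCCCC1)=O)O>>Clc1cc(Cl)cc(c1)-c1c(O)cc(C(=O)C2CCCCC2)[c:9]2c1OC[CH:3][CH2:1]2`. In the reactant, C9 is the radical carbon of the central benzene ring; one neighbouring ring carbon bears the oxygen of the allyl ether, and the other bears the carbonyl group with its cyclohexyl ring. In the allyl group, C1 is the terminal alkene carbon and C3 the inner one. One new bond is needed: C1-C9 forms, and C1-C3 drops to a single bond. The product carries its radical at C3. As drawn, the step is a six-membered ring closure by an aryl radical on an allyl group.

The forecaster judged aryl radicals to be very reactive and expected a strongly exothermic closure with an early transition state. The acyl group next to C9 should make the radical slightly more electrophilic, which would help a little. The short tether was expected to be the main penalty, since the allyl chain would have to twist to reach C1. Freezing rotations in that chain should add an entropy cost to the free energy. An early transition state should leave the forming C1-C9 bond long; the forecaster reasoned that the ring constraint would pull it in slightly.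

Both energies and geometries were taken from OrbMol v2, a neural network potential. In what follows, counting starts at the path's first minimum, in gas-phase free energy (Grimme's treatment of low modes, 298 K, 1 atm). The optimised reactant has C1-C3 of length 1.32 Å at the path's reactant end. The saddle point shows C1-C9 measuring 2.35 Å at the saddle, with C1-C3 of length 1.34 Å in the transition state. The forecast of 2.30 Å for C1-C9 ended up 0.05 Å too short. On the other side of the step, the computation returns C1-C9 measuring 1.51 Å at the path's product end, along with a C1-C3 separation of 1.48 Å at the path's product end.

As for the height of the step, the calculation yields a 6.7 kcal/mol barrier. The blind forecast of 9.0 kcal/mol for the barrier proved 2.3 kcal/mol too high. The energy balance of the closure is a -38.6 kcal/mol reaction energy between the two end minima. A single initial conformer stands behind the barrier. The potential aims to copy ωB97M-V in def2-TZVPD.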